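Read the starting material `C[c:2]1[cH:5][cH:7][nH][c:9]1N` as it is drawn. It is a five-membered ring with one nitrogen, and that nitrogen carries a hydrogen. C9 sits next to the ring nitrogen and bears an amino group. C2, its neighbour on the other side, bears a methyl group. C5 and C7 each carry one hydrogen, and C7 is the second carbon joined to the ring nitrogen. So the two carbons that flank the nitrogen are C9 and C7, one with the amino group on it and one with only hydrogen.

The product `C[C:2]1=[CH:5][C@H:7]2N[C@@:9]12N` has a new bond between these two carbons: C9-C7 forms. The ring nitrogen, C9 and C7 now make a three-membered ring, while C9, C2, C5 and C7 make a four-membered ring that shares the new bond with it. C9-C2 drops to a single bond, C2-C5 rises to a double bond, and C7-C5 drops to a single bond. The methyl group ends up on the one remaining double bond, and the amino group on a carbon common to both small rings. At the saddle point the reacting atoms C7 and C9 form a ring of three atoms with the bridging nitrogen.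

A flat five-membered ring is traded for two small fused rings, and a chemist who reads such a proposal asks for its price. How high is the climb to the saddle point? How much does that number move when the same structures are handed to another level? Where does the product lie against the starting material?

A word on bookkeeping comes before any energy: barriers are counted from the minimum at the reactant end of the path; unless something else is named they are given in electronic energy, in the gas phase, at B3LYP-D3(BJ)/def2-SVP.

For the climb itself, the calculation gives a barrier in electronic energy above the minimum at the reactant end of the path at B3LYP-D3(BJ)/def2-SVP in the gas phase that comes to 98.1 kcal/mol. On to the other levels: keeping the structures of the saddle point and of the minima on both sides as B3LYP-D3(BJ)/def2-SVP gave them, the barrier in electronic energy above the minimum at the reactant end of the path in the gas phase is 98.1 kcal/mol at B3LYP-D3(BJ)/def2-SVP, 97.6 kcal/mol at B3LYP/def2-SVP, 96.7 kcal/mol at M06-2X/def2-TZVP and 95.7 kcal/mol at ωB97M-V/def2-TZVP.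

The product end of the path is the next thing to ask about. There the calculation gives a reaction energy of 79.6 kcal/mol in electronic energy between the minima at the two ends of the path at B3LYP-D3(BJ)/def2-SVP in the gas phase. The next level on the same structures gives a reaction energy of 78.9 kcal/mol in electronic energy between the minima at the two ends of the path at B3LYP/def2-SVP//B3LYP-D3(BJ)/def2-SVP in the gas phase. Then comes a reaction energy of 73.9 kcal/mol in electronic energy between the minima at the two ends of the path at M06-2X/def2-TZVP//B3LYP-D3(BJ)/def2-SVP in the gas phase. The remaining level gives a reaction energy of 72.9 kcal/mol in electronic energy between the minima at the two ends of the path at ωB97M-V/def2-TZVP//B3LYP-D3(BJ)/def2-SVP in the gas phase.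

Now the barrier shifts against the level that found the structures, in the same order. In electronic energy in the gas phase, the change from B3LYP-D3(BJ)/def2-SVP to B3LYP/def2-SVP//B3LYP-D3(BJ)/def2-SVP moves the barrier, counted from the minimum at the reactant end of the path, by 0.5 kcal/mol, which counts as about the same. In electronic energy in the gas phase, the change from B3LYP-D3(BJ)/def2-SVP to M06-2X/def2-TZVP//B3LYP-D3(BJ)/def2-SVP lowers the barrier, counted from the minimum at the reactant end of the path, by 1.4 kcal/mol. In electronic energy in the gas phase, the change from B3LYP-D3(BJ)/def2-SVP to ωB97M-V/def2-TZVP//B3LYP-D3(BJ)/def2-SVP lowers the barrier, counted from the minimum at the reactant end of the path, by 2.4 kcal/mol.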